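`CC(=O)N(C)[C@H]1C[C@H:2]2[CH:8]=[N:3][C@@H:9]1[N:7]=[N:5]2>>CC(=O)N(C)[C@H]1C[CH:2]=[CH:8][N:3]=[CH:9]1.[N:5]#[N:7]`

`C1C[C@H:9]2[N:7]=[N:5][C@@H:2]1[CH:8]=[N:3]2>>C1C[CH:9]=[N:3][CH:8]=[CH:2]1.[N:5]#[N:7]`

Taken from left to right as drawn, each of the two reactions is a retro-Diels-Alder loss of dinitrogen from the bridged adduct of an azine and an alkene or allene.

Same in both reactions: the left-hand side is one bridged bicycle with bridgehead carbons C2 and C9, joined by three bridges of two atoms each. One bridge is the double-bonded pair N5 and N7, one is the double-bonded pair C8 and N3, and the third is two saturated carbons. The right-hand side is two molecules: dinitrogen, made of N5 and N7, and a six-membered ring that holds C2, C8, N3 and C9 along with the saturated bridge.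

Bond changes, the same for both members: C2-N5 breaks and N7-C9 breaks. N5-N7 rises to a triple bond, C2-C8 rises to a double bond, C9-N3 rises to a double bond, and N3-C8 drops to a single bond.

The one change of group is on the saturated bridge, a methylene bonded to C2 and a ring carbon bonded to C9. In the acetyl(methyl)amino member, that ring carbon bears the acetyl(methyl)amino group through the group's nitrogen. In the hydrogen member, it bears hydrogen there, making the bridge two methylenes. Either way, the group sits next to C9, on an atom whose bonds do not change, with the methylene between its carbon and C2. It has the same place on the right-hand side, in the six-membered ring.

Two reaction energies within 1.0 kcal/mol of each other are too close to call; otherwise the more negative one is named as the lower; the level B3LYP-D3(BJ)/def2-SVP and the gas phase are common to the four reaction energies; reactants and products keep the structures optimised at B3LYP-D3(BJ)/def2-SVP, where their harmonic frequencies are computed as well; a reaction energy is, for both members, the difference between the separate, relaxed molecules of the two sides, left-hand side subtracted from right-hand side; free energy is meant at 298.15 K, with each molecule as an ideal gas at 1 atm; both reactions split one molecule into two; the entropy gained with the new free motion enters only the free energy, with a minus sign.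

The acetyl(methyl)amino member's reaction energy in electronic energy amounts to -31.2 kcal/mol, the hydrogen member's to -30.2 kcal/mol; neither is named as the lower, since 1.0 kcal/mol is too close to call.

The reaction energies in free energy are -46.7 kcal/mol (the acetyl(methyl)amino member) and -45.6 kcal/mol (the hydrogen member), so that the acetyl(methyl)amino member lies 1.1 kcal/mol lower.

On paper, the hydrogen member's reaction forwards and the acetyl(methyl)amino member's backwards add up to an exchange, whose energy is the hydrogen member's reaction energy less the acetyl(methyl)amino member's.

The shifts from electronic energy to free energy are -15.5 kcal/mol (the acetyl(methyl)amino member) and -15.4 kcal/mol (the hydrogen member); the difference between the two changes by 0.1 kcal/mol, from +1.0 kcal/mol to +1.1 kcal/mol.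

Within the class (416 counted pairs from 385 reactions), this change of the kind of energy shifts a reaction energy by 15.3 kcal/mol and the difference within a pair by 0.2 kcal/mol, median sizes; in eight pairs out of ten the difference changes by at most 0.4 kcal/mol; of 191 pairs with a lower member in electronic energy, that member is still the lower in free energy in 174, the other one in none, and the call is too close in 17; this pair is one of the pairs counted for the class.

On a further pair from this class, carry the difference in electronic energy over unchanged; eight times out of ten the difference in free energy lies within 0.4 kcal/mol of that; of the 191 ranked pairs the ranking survives in 174; single reaction energies are shifted at least twice as much, 15.3 kcal/mol against 0.2 kcal/mol in the median; the accuracy of the harmonic treatment is not what these counts test.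

Held against that rule, this pair's difference changes by 0.1 kcal/mol, within the rule's 0.4 kcal/mol; the call is too close in electronic energy; in free energy the lower reaction energy belongs to the acetyl(methyl)amino member.

How often such an estimate holds was counted on some computed cases of the class; for further cases it may hold less often.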